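`O=[N+]([O-])c1ccc([C:5]#[N+:6][O-:7])cc1.COC(=O)[C:8]#[C:1]C(F)(F)F`

Start with the bonds, class. C5-C1 forms and O7-C8 forms. Those are the two new bonds, and you can read them straight off the labelled reaction `O=[N+]([O-])c1ccc([C:5]#[N+:6][O-:7])cc1.COC(=O)[C:8]#[C:1]C(F)(F)F>>COC(=O)[c:8]1[o:7][n:6][c:5](-c2ccc([N+](=O)[O-])cc2)[c:1]1C(F)(F)F`.

Who brings which atoms? One reactant, `O=[N+]([O-])c1ccc([C:5]#[N+:6][O-:7])cc1`, carries the chain C5, N6, O7 on a benzene ring whose opposite position bears a nitro group; as drawn, N6 has the positive formal charge and O7 the negative one. The other reactant, `COC(=O)[C:8]#[C:1]C(F)(F)F`, is an alkyne with C8 attached to the methyl ester group and C1 attached to the trifluoromethyl group. The product `COC(=O)[c:8]1[o:7][n:6][c:5](-c2ccc([N+](=O)[O-])cc2)[c:1]1C(F)(F)F` therefore has the trifluoromethyl group on the carbon next to the aryl-bearing carbon, and the ester group on the carbon next to the ring oxygen. Within the drawn structures, C5-N6 is a triple bond on the left and C1-C8 is a triple bond on the left; on the right all of these atoms are ring members.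

What does the saddle point look like? The reacting atoms form a ring of five atoms there: C5, N6, O7, C8 and C1. The saddle point and the minima on both sides were optimised at B3LYP-D3(BJ)/def2-SVP in the gas phase, and every other level you meet today is a single point on those geometries.

Now the questions you need to carry with you. How high is the barrier at the level of the geometries? What do the other levels give for the same step? And how large is each shift?

A convention comes before any energy: energies are given in electronic energy at B3LYP-D3(BJ)/def2-SVP in the gas phase, unless something else is named, and a barrier is counted from the separated molecules.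

You now have what you need to read the barriers: on the geometries optimised at B3LYP-D3(BJ)/def2-SVP, the saddle point's and those of the minima on both sides, the barrier in electronic energy above the separated molecules in the gas phase comes to 6.1 kcal/mol at B3LYP-D3(BJ)/def2-SVP, 12.6 kcal/mol at B3LYP/6-31G(d) and 9.6 kcal/mol at ωB97X-D/def2-SVP.

Next come the reaction energies. For the level of the geometries the computed value is a reaction energy of -83.9 kcal/mol in electronic energy between the separate, relaxed molecules of the two sides at B3LYP-D3(BJ)/def2-SVP in the gas phase. The second level in our order yields a reaction energy of -79.4 kcal/mol in electronic energy between the separate, relaxed molecules of the two sides at B3LYP/6-31G(d)//B3LYP-D3(BJ)/def2-SVP in the gas phase. For the third you get a reaction energy of -90.6 kcal/mol in electronic energy between the separate, relaxed molecules of the two sides at ωB97X-D/def2-SVP//B3LYP-D3(BJ)/def2-SVP in the gas phase.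

Which way does each shift of the barrier go, and by how much? Taking the levels in the same order, going from B3LYP-D3(BJ)/def2-SVP to B3LYP/6-31G(d)//B3LYP-D3(BJ)/def2-SVP, in electronic energy in the gas phase, raises the barrier, counted from the separated molecules, by 6.4 kcal/mol. And for the remaining level, going from B3LYP-D3(BJ)/def2-SVP to ωB97X-D/def2-SVP//B3LYP-D3(BJ)/def2-SVP, in electronic energy in the gas phase, raises the barrier, counted from the separated molecules, by 3.4 kcal/mol.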